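`COC[N:4]=[N+:8]=[N-:1].COC[CH:9]=[C:5](C)C`

Five atoms form the ring in which the bonds change: N4, N8 and N1 of the azide, C9 and C5 of the alkene. The reaction as drawn is `COC[N:4]=[N+:8]=[N-:1].COC[CH:9]=[C:5](C)C>>COC[N:4]1[N:8]=[N:1][C@H:9](COC)[C:5]1(C)C`. As drawn, from left to right, this step is a 1,3-dipolar cycloaddition of an azide to an alkene.

The azide `COC[N:4]=[N+:8]=[N-:1]` is a chain of three nitrogens. N4 at one end carries a methoxymethyl group, N8 in the middle bears the formal positive charge, and N1 at the other end bears the formal negative charge. The alkene `COC[CH:9]=[C:5](C)C` has its double bond between C9 and C5. C9 carries one hydrogen and a methoxymethyl group, and C5 carries two methyl groups.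

N4 and N1 are the two ends of the azide chain, and C5 and C9 are the two carbons of the double bond. As drawn, two bonds form: N4-C5 and N1-C9. N4-N8 drops to a single bond, and C5-C9 drops to a single bond. N8 and N1 stand joined by a double bond in the drawn product `COC[C@H:9]1[N:1]=[N:8][N:4](COC)[C:5]1(C)C`. Its ring of five atoms runs N4, N8, N1, C9, C5 and back to N4. The formal charges on N8 and N1 are gone, and no atom of that structure bears one. No bond to a methyl or methoxymethyl group forms or breaks as drawn.

For the calculation told below, what follows is electronic energy at B3LYP-D3(BJ)/def2-SVP in the gas phase, with each barrier counted from the complex of the two partners, wherever nothing else is named. The bond orders are of Wiberg's kind, in the IAO basis and the charges are IAO charges. Along the path the bonds change in one stage.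

The pairs to watch along the path are N4 with C5 and N1 with C9. 26% into the stretch of the path in which the bonds change, the electronic energy at B3LYP-D3(BJ)/def2-SVP in the gas phase stands at 17.6 kcal/mol above the complex of the two partners; N4-C5 is 2.35 Å long (bond order 0.15), N1-C9 is 2.31 Å long (0.19).

How high is the barrier? The climb comes out as a barrier of 19.4 kcal/mol above the complex of the two partners, in electronic energy at B3LYP-D3(BJ)/def2-SVP in the gas phase. Beside it stands a barrier of 23.4 kcal/mol above the complex of the two partners, in electronic energy at ωB97M-V/def2-TZVP//B3LYP-D3(BJ)/def2-SVP in the gas phase.

Where does the transition state lie? 42% of the stretch of the path in which the bonds change lies before the transition state.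

How far have the bond changes come at the transition state? Judged by how far the bond changes have come at the transition state, 34% on average (under 40% early, over 60% late), the transition state is early; the per cent of the stretch says where it lies on the way, which is another measure.

Turn again to the same pairs, N4 with C5 and N1 with C9. 99% into the stretch of the path in which the bonds change, the electronic energy at B3LYP-D3(BJ)/def2-SVP in the gas phase stands at 10.5 kcal/mol below the complex of the two partners; N4-C5 is 1.63 Å long (bond order 0.86), N1-C9 is 1.52 Å long (0.96).

The point at 99% of that stretch is not the path's end: its energy stands 10.3 kcal/mol above the minimum at the product end of the path. The calculation gives a reaction energy of -20.8 kcal/mol between the minima at the two ends of the path, in electronic energy at B3LYP-D3(BJ)/def2-SVP in the gas phase.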